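Start with what hangs on the ring of `CC[C@H:8]1[C:5](=O)[CH:3]=[C:1]1C`. C8 carries an ethyl group and one hydrogen, and it is the one stereocentre in the molecule. C1, next to it, carries a methyl group and is double-bonded to C3. C3 has a single hydrogen and nothing else on it. C5 is the carbonyl carbon: it holds its oxygen, has no other group, and sits between C3 and C8. The ring of this cyclobutenone has four carbon atoms, with one carbonyl group and one carbon-carbon double bond in it.

One ring bond goes. C5-C8 breaks, and the ring opens into a chain. In the same step C5-C3 rises to a double bond, C1-C8 rises to a double bond, and C3-C1 drops to a single bond. No atom picks up a new partner, and the ethyl group, the methyl group and the oxygen stay on the carbons that held them in the ring.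

The product is `CC/[CH:8]=[C:1](/C)[CH:3]=[C:5]=O`. Read it along the chain from the ethyl end. The ethyl group is on C8, which still has its hydrogen and is now double-bonded to C1. The methyl group is on C1, which is tied to C3 by a single bond. C3 still has its hydrogen. C5 ends the chain, with a double bond to C3 on one side and a double bond to its oxygen on the other. C8 is a stereocentre no longer; the product has a defined double bond there instead, drawn with the ethyl group and the methyl group on opposite sides of it.

35 reactions that we have computed ourselves make up a card of this reaction's class: each, as drawn, an electrocyclic ring opening of a cyclobutenone to a vinylketene, each with a path that joins its two ends; all of them are computed here along the path that forms the new stereogenic double bond in the (Z) form, start from a cyclobutenone with a group at position 4, and have an alkyl group as their varied group. At ωB97M-V/def2-TZVP//B3LYP-D3(BJ)/def2-SVP in the gas phase, all energies are electronic; a barrier counts from the minimum at the reactant end of the path. From 25.5 kcal/mol to 37.3 kcal/mol run the middle eight tenths of the card's barriers; the median of all is 31.8 kcal/mol. Tried on its own members, each left out in turn, the median of the others misses the calculated barrier by 3.9 kcal/mol on the mean; 34% of these estimates lie within two kcal/mol. The card's estimate for this reaction, made without it, comes to 31.7 kcal/mol. The barrier from the calculation itself is 31.8 kcal/mol. Among the card's barriers this one lies inside the span that holds eight of ten. The estimate came out 0.1 kcal/mol too low, a miss smaller than the card's mean error of 3.9 kcal/mol. At the saddle point, for C5-C8 eight of ten of the card's reactions have 2.10 Å to 2.17 Å, the card estimates 2.12 Å, and the calculation gives 2.12 Å. Judged by how far the bond changes have come, the transition state is central.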